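`N#C[C:3]1(C#N)[CH2:1][N:4]1c1ccc(-c2ccncc2)cc1`

I start with the drawing. C3 carries two cyano groups and sits in a three-membered ring with C1 and N4. C1 is a methylene carbon with two hydrogens. N4 carries a benzene ring, and that benzene ring bears a pyridine ring in the para position.

The step as drawn is `N#C[C:3]1(C#N)[CH2:1][N:4]1c1ccc(-c2ccncc2)cc1>>N#C[C-:3](C#N)[N+:4](c1ccc(-c2ccncc2)cc1)=[CH2:1]`. As drawn, from left to right, this step is a ring opening of an aziridine to an azomethine ylide.

I read the change off the two sides. C3-C1 breaks. N4-C1 rises to a double bond. The three-membered ring is gone, N4 now has a positive formal charge, and C3 has a negative one. The two cyano groups stay on C3, and the aryl group stays on N4.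

Now the geometry. The saddle point and the minima on both sides were optimised at B3LYP-D3(BJ)/def2-SVP. Every other level is a single point on those structures. Three things are open. How high is the barrier at the geometry's own level? What do the other levels give for this same saddle point? How far does each of them stand from the geometry's own level?

Before any energy, I fix the convention: unless something else is named, an energy here is an electronic energy at B3LYP-D3(BJ)/def2-SVP in the gas phase, and a barrier is counted from the reactant at its lowest located minimum.

Opening the ring means crossing a barrier in electronic energy above the reactant at its lowest located minimum at B3LYP-D3(BJ)/def2-SVP in the gas phase that comes to 24.6 kcal/mol. I take the other levels one at a time. The first single point gives the ring opening a barrier in electronic energy above the reactant at its lowest located minimum at M06-2X/6-311+G(d,p)//B3LYP-D3(BJ)/def2-SVP in the gas phase that comes to 32.6 kcal/mol. The second gives the same saddle point a barrier in electronic energy above the reactant at its lowest located minimum at ωB97M-V/def2-TZVP//B3LYP-D3(BJ)/def2-SVP in the gas phase that comes to 32.7 kcal/mol. The third gives it a barrier in electronic energy above the reactant at its lowest located minimum at ωB97X-D/6-311+G(d,p)//B3LYP-D3(BJ)/def2-SVP in the gas phase that comes to 30.9 kcal/mol.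

Now the two ends of the step. How do the closed ring and the open form stand against each other? For this pair, I note a reaction energy in electronic energy between the separate, relaxed molecules of the two sides at B3LYP-D3(BJ)/def2-SVP in the gas phase that comes to -1.0 kcal/mol. The first single point assigns the pair a reaction energy in electronic energy between the separate, relaxed molecules of the two sides at M06-2X/6-311+G(d,p)//B3LYP-D3(BJ)/def2-SVP in the gas phase that comes to 6.8 kcal/mol. The second assigns it a reaction energy in electronic energy between the separate, relaxed molecules of the two sides at ωB97M-V/def2-TZVP//B3LYP-D3(BJ)/def2-SVP in the gas phase that comes to 6.9 kcal/mol. The third assigns it a reaction energy in electronic energy between the separate, relaxed molecules of the two sides at ωB97X-D/6-311+G(d,p)//B3LYP-D3(BJ)/def2-SVP in the gas phase that comes to 5.5 kcal/mol.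

One question remains, the distance of each level from the geometry's own level for the barrier. I keep the same order. Set against B3LYP-D3(BJ)/def2-SVP, M06-2X/6-311+G(d,p)//B3LYP-D3(BJ)/def2-SVP raises the barrier, counted from the reactant at its lowest located minimum, by 8.0 kcal/mol, both in electronic energy in the gas phase. Next, set against B3LYP-D3(BJ)/def2-SVP, ωB97M-V/def2-TZVP//B3LYP-D3(BJ)/def2-SVP raises the barrier, counted from the reactant at its lowest located minimum, by 8.1 kcal/mol, both in electronic energy in the gas phase. And for the third single point, set against B3LYP-D3(BJ)/def2-SVP, ωB97X-D/6-311+G(d,p)//B3LYP-D3(BJ)/def2-SVP raises the barrier, counted from the reactant at its lowest located minimum, by 6.4 kcal/mol, both in electronic energy in the gas phase.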